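Question: for the rearrangement `Clc1cccc(/[CH:7]=[CH:3]/[CH2:6][O:8][C:5]#[N:1])c1>>Clc1cccc([C@@H:7]([N:1]=[C:5]=[O:8])[CH:3]=[CH2:6])c1`, how close does a forecast made from the structures alone come to the computed transition state and its barrier?

The forecaster could see the reactant `[N:1]#[C:5][O:8][CH2:6]/[CH:3]=[CH:7]/c1cccc(Cl)c1`, the product `[CH2:6]=[CH:3][C@H:7]([N:1]=[C:5]=[O:8])c1cccc(Cl)c1`, the bonds that change, the level of theory and the medium. It saw no computed length, no bond order and no energy. The drawn structures say this much. The cyanate group hangs by O8 on the methylene carbon C6, and C6 is joined through C3 to C7, the alkene carbon that bears the chlorophenyl ring. N1-C7 forms and O8-C6 breaks. The allyl double bond moves from one side of C3 to the other, N1-C5 drops from a triple to a double bond, C5-O8 rises from a single to a double bond, and the cyanate group ends as an isocyanate group bound through N1. The reacting atoms N1, C5, O8, C6, C3 and C7 close a ring of six atoms at the transition state.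

The forecaster reasoned that electrons would move around this ring in a pericyclic way, so that no charge would need to build up. It thought the isocyanate should be much more stable than the cyanate, so the step was expected to be strongly downhill. From that the forecaster concluded that the transition state would be early, that the breaking bond would be only moderately stretched, and that the forming bond would still be long. The forecaster argued that the aryl ring on C7 should stabilise whatever cationic or radical character develops at that benzylic carbon. It expected this to lengthen both partial bonds and to bring the barrier down somewhat. The forecaster also thought that the oxygen would leave willingly, since its charge should spread over the developing isocyanate group.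

Now the calculation, beginning with geometry. The breaking bond starts from O8-C6 at 1.48 Å at the reactant end of the path, and the optimised saddle point has O8-C6 at 2.09 Å at the transition state. On this length, the forecast of 2.10 Å for O8-C6 came out 0.01 Å too long, which counts as a hit. The forming bond appears there as N1-C7 at 2.50 Å, and its end value is N1-C7 at 1.45 Å at the product end of the path. The blind forecast of 2.35 Å for N1-C7 at the transition state came out 0.15 Å too short, which counts as a hit.

The next question is how far each bond has come. A convention is needed here: by bond order is meant the Wiberg bond order in the IAO basis, by charge the IAO charge, at B3LYP-D3(BJ)/def2-SVP. At the saddle point O8-C6 has made 65% of its change in bond order at the transition state, while N1-C7 has made 16% of its change in bond order. For the pair, the two forming and breaking bonds have made 40% of their change in bond order on average. As to where the saddle point lies on the path, the blind forecast that the transition state would be early does not hold: the transition state is central.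

The energies remain. Throughout, energies are given in free energy (harmonic, 1 M) at ωB97M-V/def2-TZVP//B3LYP-D3(BJ)/def2-SVP in the gas phase, unless something else is named, and a barrier is counted from the minimum at the reactant end of the path. The products lie at a -23.6 kcal/mol reaction energy in free energy (harmonic, 1 M) between the minima at the two ends of the path at ωB97M-V/def2-TZVP//B3LYP-D3(BJ)/def2-SVP in the gas phase. The climb to the six-membered saddle point is a barrier in free energy (harmonic, 1 M) above the minimum at the reactant end of the path at ωB97M-V/def2-TZVP//B3LYP-D3(BJ)/def2-SVP in the gas phase that comes to 18.2 kcal/mol. For the height, the blind forecast of 23.0 kcal/mol for the barrier in free energy (harmonic, 1 M) above the minimum at the reactant end of the path at ωB97M-V/def2-TZVP//B3LYP-D3(BJ)/def2-SVP in the gas phase came out 4.8 kcal/mol too high.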